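The question is what barrier each level of theory gives for one step on a single set of optimised structures, and how far each single-point value lies from the value at the level of those structures.

The reaction as drawn is `C[C:5]#[CH:9].COC(=O)c1ccc([S:7][OH:1])cc1>>COC(=O)c1ccc([S@@:7](/[CH:9]=[CH:5]/C)=[O:1])cc1`. In the alkyne, C9 is the terminal carbon and carries one hydrogen, while its neighbour C5 carries the methyl group. In the other molecule, S7 sits on a benzene ring that bears a methyl ester group in the para position, and S7 is bonded to O1, which carries H1. On the right, S7 holds the ring, the oxygen O1 and the new vinyl carbon C9, and the former H1 sits on C5. Read from the drawing, C9-S7 forms, C5-H1 forms and O1-H1 breaks. C5-C9 is drawn triple on the left and double on the right, and S7-O1 goes from single to double.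

The step drawn here, read from left to right, is a syn addition of a sulfenic acid to an alkyne over five centres, giving the vinyl sulfoxide.

The saddle point and the minima on both sides were optimised at B3LYP-D3(BJ)/def2-SVP, and every other level here is a single point on those structures. What barrier belongs to the level of the geometry? What does each of the four single points give? What reaction energy goes with each level? How far does each barrier lie from the value at the level of the geometry?

The level is B3LYP-D3(BJ)/def2-SVP in the gas phase, the energies are given in electronic energy and a barrier is counted from the separated molecules, unless something else is named. For this saddle point, the calculation finds a barrier of 12.0 kcal/mol at B3LYP-D3(BJ)/def2-SVP in the gas phase, in electronic energy, above the separated molecules. The four single points now come in turn, beginning with a barrier of 9.6 kcal/mol at PBE0-D3(BJ)/def2-SVP//B3LYP-D3(BJ)/def2-SVP in the gas phase, in electronic energy, above the separated molecules. The second of them yields a barrier of 16.4 kcal/mol at ωB97X-D/def2-SVP//B3LYP-D3(BJ)/def2-SVP in the gas phase, in electronic energy, above the separated molecules. The third brings a barrier of 17.4 kcal/mol at ωB97M-V/def2-TZVP//B3LYP-D3(BJ)/def2-SVP in the gas phase, in electronic energy, above the separated molecules. The fourth has a barrier of 20.6 kcal/mol at M06-2X/6-311+G(d,p)//B3LYP-D3(BJ)/def2-SVP in the gas phase, in electronic energy, above the separated molecules.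

Now the reaction energies, in the same order of levels, for the two molecules on the left going to the vinyl sulfoxide on the right. The level of the geometry has a reaction energy of -22.2 kcal/mol at B3LYP-D3(BJ)/def2-SVP in the gas phase, in electronic energy, between the separate, relaxed molecules of the two sides. The first single point yields a reaction energy of -26.5 kcal/mol at PBE0-D3(BJ)/def2-SVP//B3LYP-D3(BJ)/def2-SVP in the gas phase, in electronic energy, between the separate, relaxed molecules of the two sides. The second brings a reaction energy of -21.8 kcal/mol at ωB97X-D/def2-SVP//B3LYP-D3(BJ)/def2-SVP in the gas phase, in electronic energy, between the separate, relaxed molecules of the two sides. The third has a reaction energy of -27.2 kcal/mol at ωB97M-V/def2-TZVP//B3LYP-D3(BJ)/def2-SVP in the gas phase, in electronic energy, between the separate, relaxed molecules of the two sides. The fourth comes with a reaction energy of -16.6 kcal/mol at M06-2X/6-311+G(d,p)//B3LYP-D3(BJ)/def2-SVP in the gas phase, in electronic energy, between the separate, relaxed molecules of the two sides.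

What remains is the shift of each barrier, again in the same order. Beginning with the first single point, going from B3LYP-D3(BJ)/def2-SVP to PBE0-D3(BJ)/def2-SVP//B3LYP-D3(BJ)/def2-SVP, in electronic energy in the gas phase, lowers the barrier, counted from the separated molecules, by 2.4 kcal/mol. For the second, going from B3LYP-D3(BJ)/def2-SVP to ωB97X-D/def2-SVP//B3LYP-D3(BJ)/def2-SVP, in electronic energy in the gas phase, raises the barrier, counted from the separated molecules, by 4.4 kcal/mol. For the third, going from B3LYP-D3(BJ)/def2-SVP to ωB97M-V/def2-TZVP//B3LYP-D3(BJ)/def2-SVP, in electronic energy in the gas phase, raises the barrier, counted from the separated molecules, by 5.4 kcal/mol. Finally, going from B3LYP-D3(BJ)/def2-SVP to M06-2X/6-311+G(d,p)//B3LYP-D3(BJ)/def2-SVP, in electronic energy in the gas phase, raises the barrier, counted from the separated molecules, by 8.6 kcal/mol.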